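`CC(C)/[CH:4]=[S+:8]/[O-:3].C1CC1[C:1]#[CH:9]`

Five atoms make up the ring in which the bonds change: C4, S8, O3, C1 and C9, all labelled in `CC(C)/[CH:4]=[S+:8]/[O-:3].C1CC1[C:1]#[CH:9]>>CC(C)[C@@H:4]1[S:8][O:3][C:1](C2CC2)=[CH:9]1`. The step drawn here, read from left to right, is a 1,3-dipolar cycloaddition of a sulfine (a thiocarbonyl oxide) to an alkyne. In the sulfine `CC(C)/[CH:4]=[S+:8]/[O-:3]`, C4 carries the isopropyl group and a hydrogen and is doubly bonded to S8; S8 bears a formal positive charge and is singly bonded to O3, which bears a formal negative charge. In the alkyne `[CH:9]#[C:1]C1CC1`, C1 carries the cyclopropyl group, and C9 is the terminal carbon with its hydrogen. Two bonds form, C4-C9 and O3-C1, and they close the ring of `CC(C)[C@H:4]1[CH:9]=[C:1](C2CC2)[O:3][S:8]1`, which runs from C4 through S8, O3, C1 and C9 back to C4. C4-S8 drops to a single bond. C9-C1, a triple bond in the alkyne, is a double bond in the ring. The link between S8 and O3 is drawn single on both sides, and the formal charges on these two atoms are absent from the ring. C4 keeps its hydrogen and its isopropyl group and, with four different neighbours, is a stereocentre in the drawn ring. C9 keeps its hydrogen, and C1 keeps the cyclopropyl group.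

Energies are given in electronic energy at B3LYP-D3(BJ)/def2-SVP in the gas phase, unless something else is named, and a barrier is counted from the complex of the two partners. By bond order is meant the Wiberg bond order in the IAO basis, by charge the IAO charge. The path has a single stage. The atoms to look at along it are C4 with C9, and O3 with C1. In the calculation, at 24% of the stretch of the path in which the bonds change the electronic energy at B3LYP-D3(BJ)/def2-SVP in the gas phase is 16.6 kcal/mol above the complex of the two partners, with C4-C9 at 2.26 Å (bond order 0.24), O3-C1 at 2.47 Å (0.13). Where does the transition state lie? The transition state lies at 34% of the stretch of the path in which the bonds change. Judged by how far the bond changes have come, the transition state is early. At that saddle point the calculation gives a barrier in electronic energy above the complex of the two partners at B3LYP-D3(BJ)/def2-SVP in the gas phase that comes to 17.8 kcal/mol. Beside it stands a barrier in electronic energy above the complex of the two partners at ωB97M-V/def2-TZVP//B3LYP-D3(BJ)/def2-SVP in the gas phase that comes to 25.0 kcal/mol. Which of the two new bonds has come further at the transition state? At the transition state, O3-C1 is less advanced than C4-C9. The next atoms to look at are again C4, C9, O3 and C1. Here, at 48% of the stretch of the path in which the bonds change the electronic energy at B3LYP-D3(BJ)/def2-SVP in the gas phase is 13.8 kcal/mol above the complex of the two partners, with C4-C9 at 1.89 Å (bond order 0.66), O3-C1 at 2.23 Å (0.38). At 48% of that stretch the path is not yet at its end: the energy there lies 72.6 kcal/mol above the minimum at the product end of the path. For the whole step the calculation gives a reaction energy of -58.8 kcal/mol in electronic energy between the minima at the two ends of the path at B3LYP-D3(BJ)/def2-SVP in the gas phase. Do C4-C9 and O3-C1 change together or one after the other? Along the path C4-C9 changes before O3-C1. Where along the stretch is each of the two bonds half changed? C4-C9 is half changed at 40% of the stretch of the path in which the bonds change, and O3-C1 is half changed at 61% of that stretch. A basis as small as def2-SVP describes oxidised sulfur poorly. On the same geometries the more reliable ωB97M-V/def2-TZVP gives this step a reaction energy of -49.5 kcal/mol.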